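The chloro member: `N#C[C:6]#[N+:5][O-:1].C[C:8](C)=[CH:4]Cl>>C[C:8]1(C)[O:1][N:5]=[C:6](C#N)[C@H:4]1Cl`. The methoxycarbonyl member: `N#C[C:6]#[N+:5][O-:1].COC(=O)[CH:4]=[C:8](C)C>>COC(=O)[C@@H:4]1[C:6](C#N)=[N:5][O:1][C:8]1(C)C`.

As drawn, from left to right, either reaction is a 1,3-dipolar cycloaddition of a nitrile oxide to an alkene.

One group separates the two reactions: the alkene carbon C4 carries a chlorine atom in the chloro member and a methoxycarbonyl group in the methoxycarbonyl member. This group stands directly on a reacting atom, one that gains a bond. In the methoxycarbonyl member the carbonyl carbon is the atom attached to C4, and the carbonyl oxygen and the methoxy group lie further off, outside the bonds that change. The other alkene carbon, C8, carries two methyl groups in both members, and C4 also keeps one hydrogen. The partner is the same molecule in both reactions: a nitrile oxide whose carbon C6 bears a cyano group, with the chain C6, N5, O1, a formal positive charge on N5 and a formal negative charge on O1. Two bonds form, C6-C4 and O1-C8. No bond breaks as drawn. C4-C8 drops to a single bond, and C6-N5, a triple bond in the nitrile oxide, is a double bond in the product. Each product is an isoxazoline, a five-membered ring running O1, N5, C6, C4, C8, with the cyano group on C6, the varied group on C4 and both methyl groups on C8.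

A gap is called only where it is larger than 1.0 kcal/mol; both members' barriers are counted from the separated molecules; electronic energy and the gas phase hold for every barrier here; the energies at both levels rest on the geometries optimised at B3LYP-D3(BJ)/def2-SVP.

For the chloro member the barrier at B3LYP-D3(BJ)/def2-SVP is 10.6 kcal/mol, for the methoxycarbonyl member it is 8.2 kcal/mol, a gap of 2.4 kcal/mol with the methoxycarbonyl member as the lower.

The chloro member's barrier stands at 12.7 kcal/mol and the methoxycarbonyl member's at 10.7 kcal/mol at B3LYP-D3(BJ)/def2-TZVP; the gap is 2.0 kcal/mol, and the lower barrier is the methoxycarbonyl member's.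

Between B3LYP-D3(BJ)/def2-SVP and B3LYP-D3(BJ)/def2-TZVP the two barriers move by +2.1 kcal/mol (the chloro member) and +2.5 kcal/mol (the methoxycarbonyl member): the gap (the methoxycarbonyl member's barrier less the chloro member's) goes from -2.4 kcal/mol to -2.0 kcal/mol and so moves by 0.4 kcal/mol.

Taking the counted pairs of the class together, 781 pairs of 884 reactions, the sizes of the moves have these medians: 2.8 kcal/mol for a barrier, 0.3 kcal/mol for a gap; for eight of ten gaps the move is 0.7 kcal/mol or less; where the gap is called at B3LYP-D3(BJ)/def2-SVP, in 445 pairs, the order holds at B3LYP-D3(BJ)/def2-TZVP in 378, turns in none and is too close to call in 67; this pair is one of those counted.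

Should a further pair of this class come up, the gap at B3LYP-D3(BJ)/def2-SVP carries over to B3LYP-D3(BJ)/def2-TZVP as it is, within 0.7 kcal/mol in eight cases of ten; a single barrier is another matter: its median move, 2.8 kcal/mol, is at least twice the gap's, 0.3 kcal/mol; these numbers leave aside how near either level comes to the truth.

Worked on this pair: a move of 0.4 kcal/mol, within the 0.7 kcal/mol that eight of ten keep; the methoxycarbonyl member has the lower barrier at B3LYP-D3(BJ)/def2-SVP and at B3LYP-D3(BJ)/def2-TZVP alike: the order holds.

How often such an estimate holds was counted on some computed cases of the class; for further cases it may hold less often.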